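`C[Si](C)(C)C[SiH2:4][CH2:8]/[CH:5]=[CH:2]/C`

Start with what sits around silicon. The molecule has two silicon atoms, and the one that reacts is Si4. It carries two hydrogens, a methylene bearing a trimethylsilyl group, and C8, a second methylene. Next to C8 stands C5, a vinylic carbon with one hydrogen, and C5 is double-bonded to C2, which bears a hydrogen and a methyl group. The reaction as drawn is `C[Si](C)(C)C[SiH2:4][CH2:8]/[CH:5]=[CH:2]/C>>C[Si](C)(C)C[SiH2:4][C@H:2](C)[CH:5]=[CH2:8]`. The step drawn here, read from left to right, is a 1,3-silyl shift of an allylsilane.

Read across the arrow and the job is clear. Si4 has left C8 and sits on C2, the carbon with the methyl group. C2 now has four different groups on it: Si4, the methyl group, a hydrogen and C5. At the other end, C8 has become a terminal methylene. Si4-C8 breaks and Si4-C2 forms. C8-C5 rises to a double bond, and C5-C2 drops to a single bond. C2 and C8 are the two ends of the three-carbon unit, and C5 is its middle. The two hydrogens on Si4 and its methylene with the trimethylsilyl group travel along unchanged, and the methyl group stays on C2. What the drawing leaves open is the height of the climb and the place of the transition state on the path.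

Two conventions go with the figures that come: energies are given in electronic energy at B3LYP-D3(BJ)/def2-SVP in the gas phase, unless something else is named, and a barrier is counted from the minimum at the reactant end of the path, and the bond orders are of Wiberg's kind, in the IAO basis. From the reactant end, the atoms to follow are Si4, C8 and C2. The path runs in one stage.

Where does the transition state lie? The transition state comes at 51% of the stretch of the path in which the bonds change. The two forming and breaking bonds have made 51% of their change in bond order at the transition state, on average: by that measure (under 40% early, over 60% late) it is central; where it lies on the way, in per cent of the stretch, is another measure.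

What do Si4-C2 and Si4-C8 look like around there? 50% into the stretch of the path in which the bonds change, the electronic energy at B3LYP-D3(BJ)/def2-SVP in the gas phase stands at 49.8 kcal/mol above the minimum at the reactant end of the path; Si4-C2 is 2.34 Å long (bond order 0.26), Si4-C8 is 2.31 Å long (0.27).

How high is the climb from the reactant end? The climb comes out as a 49.8 kcal/mol barrier in electronic energy above the minimum at the reactant end of the path at B3LYP-D3(BJ)/def2-SVP in the gas phase. Beside it, the calculation has a 47.4 kcal/mol barrier in electronic energy above the minimum at the reactant end of the path at ωB97M-V/def2-TZVP//B3LYP-D3(BJ)/def2-SVP in the gas phase.

How do Si4-C2 and Si4-C8 stand once the top is passed? 97% into the stretch of the path in which the bonds change, the electronic energy at B3LYP-D3(BJ)/def2-SVP in the gas phase stands at 23.8 kcal/mol above the minimum at the reactant end of the path; Si4-C2 is 1.97 Å long (bond order 0.79), Si4-C8 is 2.82 Å long (0.05). The point at 97% of that stretch is not the path's end: its energy stands 20.3 kcal/mol above the minimum at the product end of the path. For the whole step, the calculation finds a reaction energy in electronic energy between the minima at the two ends of the path at B3LYP-D3(BJ)/def2-SVP in the gas phase that comes to 3.5 kcal/mol.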